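`N#CC/C=[C:7]1/[CH2:4][C:8](=O)[O:5]1>>N#CCC=[C:7]=[CH2:4].O=[C:8]=[O:5]`

`O=[C:8]1[CH2:4]/[C:7](=C/OC(F)(F)F)[O:5]1>>O=[C:8]=[O:5].FC(F)(F)OC=[C:7]=[CH2:4]`

As drawn, from left to right, either reaction is a loss of carbon dioxide from a 4-alkylidene beta-lactone to an allene.

What stays the same in both reactions is the ring and what happens to it. Each reactant is built on a four-membered ring of three carbons and one oxygen. Around that ring, C7 is bonded to C4 and to O5, C4 is a methylene carbon bonded to C8, and C8 is a carbonyl carbon bonded to O5. Outside the ring, C7 carries a double bond to a carbon that bears one hydrogen and the varied group. Two bonds break: C4-C8 and O5-C7. C4-C7 rises to a double bond, and C8-O5 rises to a double bond. The one change between the reactions lies in the group on that carbon outside the ring. In the cyanomethyl member it is a methylene carrying a cyano group; in the trifluoromethoxy member it is an oxygen carrying a trifluoromethyl group. Either group therefore sits next to C7, an atom that loses a bond, and its point of attachment is an atom with neither of the breaking bonds on it. The products are carbon dioxide, which holds C8 and O5, and an allene with C4 at its methylene end, C7 at its centre and the varied group on its third carbon.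

For either member a barrier is the height above the reactant at its lowest located minimum; a gap is called only where it is larger than 1.0 kcal/mol; one set of geometries, from B3LYP-D3(BJ)/def2-SVP, serves both levels; every barrier below is an electronic energy in the gas phase.

The barriers at B3LYP/def2-SVP are 48.4 kcal/mol for the cyanomethyl member and 56.0 kcal/mol for the trifluoromethoxy member, a gap of 7.6 kcal/mol with the cyanomethyl member as the lower.

At B3LYP-D3(BJ)/def2-SVP one finds a barrier of 47.6 kcal/mol for the cyanomethyl member and of 54.5 kcal/mol for the trifluoromethoxy member: the two lie 6.9 kcal/mol apart, and the cyanomethyl member has the lower barrier.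

The cyanomethyl member's barrier moves by -0.8 kcal/mol from B3LYP/def2-SVP to B3LYP-D3(BJ)/def2-SVP, the trifluoromethoxy member's by -1.5 kcal/mol; the gap between the two, counted as the trifluoromethoxy member's barrier less the cyanomethyl member's, changes from +7.6 kcal/mol to +6.9 kcal/mol, by 0.7 kcal/mol.

With 48 pairs of 48 reactions of this class counted, the median size of a barrier's move is 0.8 kcal/mol, that of a gap's move 0.2 kcal/mol; 0.7 kcal/mol or less is the move of eight gaps in ten; the order that is called at B3LYP/def2-SVP, in 35 pairs, stands at B3LYP-D3(BJ)/def2-SVP in 33, is turned round in none and is too close to call in 2; the count takes in this pair too.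

As for a further pair of this class, the gap at B3LYP-D3(BJ)/def2-SVP is estimated as the gap at B3LYP/def2-SVP, plus or minus 0.7 kcal/mol in eight cases of ten; against a gap's 0.2 kcal/mol, a barrier's own median move is 0.8 kcal/mol: twice as much or more; what is counted is what the change of level does to a pair's gap, not the error of either level.

Here the gap moves by 0.7 kcal/mol, which is within the allowance of 0.7 kcal/mol; the order of the two holds, with the cyanomethyl member the lower at B3LYP/def2-SVP as at B3LYP-D3(BJ)/def2-SVP.

How often such an estimate holds was counted on some computed cases of the class; for further cases it may hold less often.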